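Exam question: in the step `O1[C@@]([C@@H]2[C@@H]3[C@@H]([C@@](C)(CC2)N=C=S)CC[C@]([OH:9])(C)[C@@H]3[N+]#[C-])(CC[C@H](Cl)C1(C)C)C.[n+:7]1(ccc(cc1)N1CCCC1)[C:8](C(C)C)=O.C(C)([C:3](=O)[O-:5])C>>[C@@]1(CC[C@H]2[C@H]([C@H]1[N+]#[C-])[C@H](CC[C@@]2(C)N=C=S)[C@]1(CC[C@H](Cl)C(C)(O1)C)C)([O:9][C:8](C(C)C)=O)C.CC(C)[C:3](=O)[OH:5].c1[n:7]ccc(c1)N1CCCC1`, which bonds change, what does the transition state look like, and what is the barrier?

O9-C8 and H9-O5 form, and C8-N7 and O9-H9 break. In kind, the step is an acyl transfer from an acyl pyridinium ion to an alcohol, with a carboxylate taking the proton.

O9 is the hydroxyl oxygen of the substrate. It stands on a ring carbon that also carries a methyl group and is bonded to the ring carbon bearing the isocyano group. C8 is the carbonyl carbon of the isobutyryl pyrrolidinopyridinium and carries an isopropyl group. N7 is the ring nitrogen of that cation, with the positive formal charge, and the pyrrolidine ring stands on the ring carbon opposite N7. O5 is an oxygen of the isobutyrate, bonded to C3, with the negative formal charge.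

What are the lengths of O9-C8 and C8-N7 at the saddle, and where does H9 stand between O9 and O5? The calculation yields O9-C8 at 1.98 Å at the transition state, and the product has O9-C8 at 1.36 Å at the path's product end. On the other side of C8, the calculation returns C8-N7 of length 1.47 Å at the path's reactant end and C8-N7 measuring 1.54 Å at the saddle point. H9 stands between the two oxygens, with O9-H9 of length 1.21 Å at the saddle point and H9-O5 measuring 1.21 Å at the saddle point. For comparison, the reactant has O9-H9 measuring 0.99 Å in the path's first minimum. The product has H9-O5 at 0.98 Å at the path's end.

In what follows, bond orders are Wiberg values, computed with GFN2-xTB. What are the bond orders of these four bonds, and of C3-O5 in the carboxylate? The computed structure shows O9-C8 with a bond order of 0.33 at the saddle point and H9-O5 with a bond order of 0.42. Next come C8-N7 with a bond order of 0.82 and O9-H9 with a bond order of 0.40. Beside them stands C3-O5 with a bond order of 1.32.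

How high does the barrier lie, and what is the reaction energy? The energies and geometries were produced by the neural network potential OrbMol v2. The potential imitates ωB97M-V with def2-TZVPD. Electronic energies were corrected by a small network taught on similar steps at the potential's target DFT level. For the energies, the measure is gas-phase electronic energy, from the starting minimum; in that minimum the molecules lie together as a single complex. The computation yields an 8.7 kcal/mol barrier. The step comes out with an energy change of -17.9 kcal/mol between the path's two minima, where the products stay together as one complex. Just one starting arrangement and conformer of the partners was followed. Zero-point energy is missing from the electronic energies, and a hydrogen moves in this step. At the end of this path the pyridine has left the carbon; a shallow tetrahedral adduct on the way is not ruled out at the reference level.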